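`CC[CH:1]=[C:2]=O.CC(C)C=[C:7]=[O:8]`

Which bonds have to be made and broken among C1, C2, C7 and O8? Look at them in the reaction as drawn: `CC[CH:1]=[C:2]=O.CC(C)C=[C:7]=[O:8]>>CC[C@H:1]1[C:2](=O)[O:8]/[C:7]1=C\C(C)C`.

As drawn, from left to right, this step is a [2+2] cycloaddition of two ketenes to a 4-alkylidene beta-lactone (the diketene type).

Take the two molecules in turn. On the left stands `CC[CH:1]=[C:2]=O`, a ketene whose terminal carbon, C1, carries an ethyl group and one hydrogen. C1 is double-bonded to C2, and C2 is double-bonded to its oxygen and carries no hydrogen. Beside it stands `CC(C)C=[C:7]=[O:8]`, a second ketene. Its terminal carbon has no label; it carries an isopropyl group and one hydrogen and is double-bonded to C7, and C7 is double-bonded to O8.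

What has to be made? Two bonds form. C1-C7 forms between the two carbon frameworks, and C2-O8 forms between the central carbon of the ethyl ketene and the oxygen of the isopropyl ketene.

And what has to be broken? Neither pair of atoms comes apart: C1-C2 drops to a single bond, and C7-O8 drops to a single bond. Each ketene therefore gives up one double bond and keeps the other.

What is new in the product, `CC[C@H:1]1[C:2](=O)[O:8]/[C:7]1=C\C(C)C`? It holds a four-membered ring of C1, C2, O8 and C7, with O8 as the ring oxygen. C1 now bears the ethyl group, its hydrogen and two ring bonds, and it is a stereocentre as drawn. C2 is a carbonyl carbon bonded to the ring oxygen. C7 bears an exocyclic double bond to the carbon with the isopropyl group.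

B3LYP-D3(BJ)/def2-SVP, gas phase, for energies, geometries and harmonic frequencies alike; in this class two molecules meet at the saddle point, and both barriers count from the separated molecules.

Added here is the change in zero-point energy, the energy that a molecule's vibrations keep even at absolute zero.

17.1 kcal/mol in electronic energy, 18.5 kcal/mol with zero-point energy: a correction of +1.4 kcal/mol.

272 reactions of the class are counted: their median correction is +1.3 kcal/mol, and four of five run from +0.8 kcal/mol to +1.9 kcal/mol.

What to try on a further reaction of the class: add 1.3 kcal/mol, allow a margin of 0.6 kcal/mol; at least four cases in five stayed inside that.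

This reaction's own sum, 18.4 kcal/mol, misses the computed 18.5 kcal/mol by 0.1 kcal/mol: inside the margin.

How often such an estimate holds was counted on some computed cases of the class; for further cases it may hold less often.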